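Let us start with what the forecaster could see, and what it could not. It had the two drawn sides of the reaction, `C#[C:8][C:6](=O)[C:7]#[C:9][CH3:1]>>O=[C:6]=[C:7]=[C:9]=[CH2:1].C#[CH:8]`, the list of bonds that change, and the question. It had no geometry, no energy and no frequency.

What do the structures tell you on their own? The reactant `C#[C:8][C:6](=O)[C:7]#[C:9][CH3:1]` is a ketone whose carbonyl carbon C6 carries two alkynyl arms. One arm starts at C8. The other arm runs from C7 through C9 to the methyl carbon C1, which bears H1. On the product side you find `[CH2:1]=[C:9]=[C:7]=[C:6]=O` and `C#[CH:8]`. To get there, C1-H1 breaks, C8-H1 forms, and C6-C8 breaks. Count the atoms that take part: H1, C1, C9, C7, C6 and C8, a ring of six.

Now the forecast. The forecaster reasoned that the hydrogen would move across this ring while the acetylene unit departs, all in a single cyclic event. It expected a high cost, because the arm that holds the triple bond should prefer to stay linear and would have to bend before H1 could reach C8. The forecaster judged that the cumulated product would be a reactive species and that the reaction should therefore run against the energy. From this the forecaster concluded that the saddle point would lie on the product side of the path. It expected the methyl bond to hydrogen to be stretched a good way there, and it expected H1 to stand nearer to C8 than to C1. The forecaster thought the barrier should exceed that of an ordinary fragmentation of this ring type in a simple alkene.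

What does the calculation give for the geometry? You find one saddle point with a single imaginary frequency of 830i cm-1, and the path runs in one stage. At that point the calculation places C8-H1 at 1.29 Å and C1-H1 at 1.57 Å and C6-C8 at 1.71 Å at the transition state. For scale, the calculation gives a C1-H1 distance of 1.10 Å at the reactant end of the path and a C6-C8 distance of 1.46 Å. Where does the hydrogen end up? The calculation gives a C8-H1 distance of 1.07 Å at the product end of the path.

Which atoms move in the imaginary mode? By the calculation, C1-H1 makes up 52% of the stretching of the three forming and breaking bonds in the imaginary mode, and C8-H1 makes up 45% of the stretching of the three forming and breaking bonds in the imaginary mode. The carbon-carbon bond has its own share: C6-C8 makes up 2% of the stretching of the three forming and breaking bonds in the imaginary mode.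

How far has each bond come? A word on terms before you read on: by bond order is meant the Wiberg bond order in the IAO basis, by charge the IAO charge, at B3LYP-D3(BJ)/def2-SVP. The calculation finds that C1-H1 has made 66% of its change in bond order at the transition state and that C8-H1 has made 59% of its change in bond order. For the bond to the carbonyl carbon, C6-C8 has made 33% of its change in bond order. The calculation also finds that the three forming and breaking bonds have made 53% of their change in bond order on average, with a synchronicity of 0.81 at the transition state. As for the sequence, along the path C1-H1 and C8-H1 change together, and along the path C6-C8 lags behind C8-H1.

Does charge build up on the accepting carbon? The calculation puts a charge of -0.05 e on C8 at the reactant end of the path and a charge of -0.19 e on C8 at the transition state.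

Now you need energies, and a convention comes with them: what follows is electronic energy at ωB97M-V/def2-TZVP on geometries from B3LYP-D3(BJ)/def2-SVP in the gas phase wherever nothing else is named, with each barrier counted from the minimum at the reactant end of the path. The climb comes out of the calculation as a barrier of 75.5 kcal/mol in electronic energy above the minimum at the reactant end of the path at ωB97M-V/def2-TZVP//B3LYP-D3(BJ)/def2-SVP in the gas phase. Across the whole step the calculation gives a reaction energy of 29.1 kcal/mol in electronic energy between the minima at the two ends of the path at ωB97M-V/def2-TZVP//B3LYP-D3(BJ)/def2-SVP in the gas phase.

That leaves the guesses, one at a time. On the height of the climb, the blind forecast of 68.0 kcal/mol for the barrier in electronic energy above the minimum at the reactant end of the path at ωB97M-V/def2-TZVP//B3LYP-D3(BJ)/def2-SVP in the gas phase came out 7.5 kcal/mol too low. On where the saddle point lies along the path, the blind forecast that the transition state would be late does not hold: the saddle point is central. On the new bond to hydrogen, the blind forecast of 1.30 Å for C8-H1 at the transition state came out 0.01 Å too long, which counts as a hit. On the old one, the forecast of 1.48 Å for C1-H1 came out 0.09 Å too short, which counts as a hit.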